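The bonds at stake in `C1CC1[N+:1](=[CH2:4])[O-:5].CN(C)[CH:9]=[CH2:7]>>CN(C)[C@@H:9]1[CH2:4][N:1](C2CC2)[O:5][CH2:7]1` are C4-C9 and O5-C7, the two that form. No bond is drawn as broken. Instead, C4-N1 drops to a single bond and C9-C7 drops to a single bond. The step drawn here, read from left to right, is a 1,3-dipolar cycloaddition of a nitrone to an alkene.

The structures show what has to meet. C4 is the methylene carbon on N1, N1 carries the cyclopropyl group, and O5 is the oxygen on that same nitrogen, with a formal negative charge against the formal positive charge on N1. In the alkene, C9 bears the dimethylamino group and C7 is the terminal methylene carbon. Joining C4 to C9 and O5 to C7 closes a five-membered ring in the product, where N1 and O5 are neighbours, the formal charges are gone and C9 is a stereocentre.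

The saddle point and the minima on both sides were optimised at B3LYP-D3(BJ)/def2-SVP in gas phase. At the saddle point the reacting atoms form a ring of five atoms, and its shape is endo. Two questions are open. How high is the barrier to this step, and what reaction energy goes with it? And how far do those numbers differ when other levels are applied to the same structures?

Unless something else is named, an energy here is an electronic energy at B3LYP-D3(BJ)/def2-SVP in the gas phase and a barrier is counted from the separated molecules. For the step as drawn, the calculation gives a barrier of 17.4 kcal/mol in electronic energy above the separated molecules at B3LYP-D3(BJ)/def2-SVP in the gas phase. Beside it stands a reaction energy that comes to -21.5 kcal/mol in electronic energy between the separate, relaxed molecules of the two sides at B3LYP-D3(BJ)/def2-SVP in the gas phase.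

Each further level is a single point on the structures from that optimisation, and nothing is reoptimised. Start with B3LYP/6-31G(d), whose name opens as the optimisation's does. What barrier does it give? Here the calculation finds a barrier of 24.9 kcal/mol in electronic energy above the separated molecules at B3LYP/6-31G(d)//B3LYP-D3(BJ)/def2-SVP in the gas phase. The same single points yield a reaction energy that comes to -18.3 kcal/mol in electronic energy between the separate, relaxed molecules of the two sides at B3LYP/6-31G(d)//B3LYP-D3(BJ)/def2-SVP in the gas phase. In electronic energy in the gas phase, the change from B3LYP-D3(BJ)/def2-SVP to B3LYP/6-31G(d)//B3LYP-D3(BJ)/def2-SVP raises the barrier, counted from the separated molecules, by 7.5 kcal/mol.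

The next level, ωB97X-D/def2-SVP, keeps the basis set named in the optimisation's level and carries another method. It yields a barrier of 19.0 kcal/mol in electronic energy above the separated molecules at ωB97X-D/def2-SVP//B3LYP-D3(BJ)/def2-SVP in the gas phase. Its companion figure is a reaction energy that comes to -28.8 kcal/mol in electronic energy between the separate, relaxed molecules of the two sides at ωB97X-D/def2-SVP//B3LYP-D3(BJ)/def2-SVP in the gas phase. In electronic energy in the gas phase, the change from B3LYP-D3(BJ)/def2-SVP to ωB97X-D/def2-SVP//B3LYP-D3(BJ)/def2-SVP raises the barrier, counted from the separated molecules, by 1.6 kcal/mol.

The series closes with single points that change both method and basis set. What do these single points give for the step? They deliver a barrier of 23.2 kcal/mol in electronic energy above the separated molecules at M06-2X/def2-TZVP//B3LYP-D3(BJ)/def2-SVP in the gas phase. With that barrier comes a reaction energy that comes to -25.3 kcal/mol in electronic energy between the separate, relaxed molecules of the two sides at M06-2X/def2-TZVP//B3LYP-D3(BJ)/def2-SVP in the gas phase. In electronic energy in the gas phase, the change from B3LYP-D3(BJ)/def2-SVP to M06-2X/def2-TZVP//B3LYP-D3(BJ)/def2-SVP raises the barrier, counted from the separated molecules, by 5.8 kcal/mol.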